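Groups on the reacting atoms, as drawn in `CCOC(=O)[N-:4]/[N+:3](C)=[N:5]/C.C[C:9]#[CH:8]>>CCOC(=O)[N:4]1[N:3](C)[N:5](C)[C:9](C)=[CH:8]1`: N4 carries the ethoxycarbonyl group, N5 carries a methyl group, and N3, the middle nitrogen between them, carries a methyl group too. On the alkyne, C9 bears a methyl group and C8 a hydrogen. The step drawn here, read from left to right, is a 1,3-dipolar cycloaddition of an azimine to an alkyne. The azimine `CCOC(=O)[N-:4]/[N+:3](C)=[N:5]/C` is a chain of three nitrogens: N4 has the formal negative charge, N3 has the formal positive charge, and N3 is drawn double-bonded to N5. The alkyne `[CH:8]#[C:9]C` is propyne, with C8 as its terminal carbon and a triple bond to C9. Two bonds form: N5-C9 at one end of the nitrogen chain and N4-C8 at the other. N5-N3 drops to a single bond, and C9-C8 drops to a double bond. The product `CCOC(=O)[N:4]1[CH:8]=[C:9](C)[N:5](C)[N:3]1C` is a five-membered ring of N4, N3, N5, C9 and C8, drawn with no formal charges. Barriers are told in electronic energy, at B3LYP-D3(BJ)/def2-SVP; each barrier stands above the separated molecules; every structure stays as optimised in the gas phase; a solvent model changes the energy alone. This step's barrier stands at 7.2 kcal/mol in the gas phase and at 11.8 kcal/mol in a conductor-like polarizable continuum model of acetonitrile: the change of medium shifts the barrier by +4.6 kcal/mol. In the class as counted, 406 steps, this change of medium moves the barrier by +3.6 kcal/mol in the median; +1.4 kcal/mol to +5.9 kcal/mol covers eight of ten steps; this step is one of the counted; it lies within that span. When a further step of the class is taken up, add 3.6 kcal/mol to the value in the gas phase, and the result estimates that step's barrier in the conductor-like model of acetonitrile; the margin that goes with the estimate is 2.3 kcal/mol, the farthest that the span runs from its median; the margin speaks of the shift alone and leaves open whether the continuum model is right; the margin of this class is larger than half of its median shift (2.3 kcal/mol against 3.6 kcal/mol): in eight of ten counted steps the barrier shifts the same way, by +1.4 kcal/mol at one end and +5.9 kcal/mol at the other. Carried out on this step, the rule gives 7.2 kcal/mol plus 3.6 kcal/mol, that is 10.8 kcal/mol; in the conductor-like model of acetonitrile the calculation finds 11.8 kcal/mol, so that 1.0 kcal/mol lies between the two, inside the margin; had nothing been added, 4.6 kcal/mol would lie between the two.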